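`c1cc(c(cc1N(C)C)O)/C=N/N/C(=N/[H])N/N=C/c1ccc([c:1]c1OC[CH:6]=[CH2:5])N(C)C`

How far apart are C1 and C5 at the transition state of this closure, and how large is the barrier?

Structures first: `c1cc(c(cc1N(C)C)O)/C=N/N/C(=N/[H])N/N=C/c1ccc([c:1]c1OC[CH:6]=[CH2:5])N(C)C>>Oc1c(ccc(c1)N(C)C)/C=N/N/C(=N/[H])N/N=C/c1c2[c:1]([CH2:5][CH:6]CO2)c(N(C)C)cc1`

As drawn, the step is an attack of an aryl radical on an allyl group that closes a six-membered ring.

Reading the labels: the reactant has an unpaired electron on C1, a ring carbon of one of the two aryl arms. One neighbour of C1 bears the dimethylamino group; the other neighbour bears the oxygen that carries the allyl group. That oxygen is joined to a methylene group, the methylene group to C6, and C6 is doubly bonded to C5, the terminal methylene carbon. The other aryl arm, with its free hydroxyl group, shows no drawn change. C1-C5 forms, and nothing breaks as drawn. C5-C6 drops to a single bond. In the product the unpaired electron sits on C6.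

Open points for the saddle point: how long is C1-C5 there? How much of the change in C5-C6 shows up in that picture?

The new bond comes out with C5-C1 measuring 2.31 Å at the saddle, next to C5-C1 measuring 1.51 Å at the path's end. The double bond gets three pictures side by side: C5-C6 measuring 1.32 Å in the path's first minimum, C5-C6 measuring 1.35 Å at the saddle point, C5-C6 measuring 1.49 Å in the path's last minimum.

Now the energy. For everything below, the measure is gas-phase free energy (low modes treated after Grimme, 298 K, 1 atm), from the minimum at the start of the path. Both energies and geometries were computed with a neural network potential named OrbMol v2.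

How high is the climb? This closure has a barrier of 7.4 kcal/mol. And where does the step finish? The calculation puts it at a reaction energy of -35.2 kcal/mol, from start to end of the path. A single initial conformer stands behind the barrier. The potential mimics ωB97M-V with def2-TZVPD.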